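Begin with the ring of five reacting atoms at the saddle point of this reaction, `CC(=O)[CH:3]=[N+:9]=[N-:8].C/[CH:1]=[CH:4]/C1OCCO1>>CC(=O)[C@H:3]1[N:9]=[N:8][C@@H:1](C)[C@@H:4]1C1OCCO1`: C3, N9, N8, C1 and C4. The step drawn here, read from left to right, is a 1,3-dipolar cycloaddition of a diazo compound to an alkene.

What can you read off the drawing? C3 carries the carbonyl group and is bonded to N9, which stands between C3 and N8. As drawn, N9 has the positive formal charge and N8 the negative one. On the alkene, C1 bears the methyl group and C4 bears the ring with two oxygens. Which bonds are new? Two bonds form, C3-C4 and N8-C1. C4-C1 drops to a single bond, and so does C3-N9. The saddle point is s-trans: the carbonyl group on C3 has its oxygen on the side of its bond to C3 away from the double bond C3-N9.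

The saddle point and the minima on both sides were optimised at B3LYP-D3(BJ)/def2-SVP. Each other level here, B3LYP/6-31G(d) and ωB97X-D/def2-SVP, is a single point on those geometries. You now have three questions. How high is the barrier to this saddle point? How far does that number differ from one level to another? And what is the reaction energy at each level?

What follows is electronic energy at B3LYP-D3(BJ)/def2-SVP in the gas phase, with each barrier counted from the separated molecules, wherever nothing else is named. Take the shifts to begin with. What does B3LYP/6-31G(d) do to the barrier? In the calculation, with B3LYP-D3(BJ)/def2-SVP as the reference, B3LYP/6-31G(d)//B3LYP-D3(BJ)/def2-SVP gives a barrier, counted from the separated molecules, that is 8.9 kcal/mol higher, in electronic energy in the gas phase. And ωB97X-D/def2-SVP? Here, with B3LYP-D3(BJ)/def2-SVP as the reference, ωB97X-D/def2-SVP//B3LYP-D3(BJ)/def2-SVP gives a barrier, counted from the separated molecules, that is 3.4 kcal/mol higher, in electronic energy in the gas phase.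

Now the barriers themselves. As computed, level after level on the same structures (the saddle point and the minima on both sides, from B3LYP-D3(BJ)/def2-SVP), the barrier in electronic energy above the separated molecules in the gas phase reads 13.4 kcal/mol at B3LYP-D3(BJ)/def2-SVP, 22.3 kcal/mol at B3LYP/6-31G(d) and 16.8 kcal/mol at ωB97X-D/def2-SVP.

What about the reaction energy, from the two reactants to the product? The calculation puts the step at a reaction energy of -31.8 kcal/mol in electronic energy between the separate, relaxed molecules of the two sides at B3LYP-D3(BJ)/def2-SVP in the gas phase. Next stands a reaction energy of -26.2 kcal/mol in electronic energy between the separate, relaxed molecules of the two sides at B3LYP/6-31G(d)//B3LYP-D3(BJ)/def2-SVP in the gas phase. Last of the three comes a reaction energy of -39.8 kcal/mol in electronic energy between the separate, relaxed molecules of the two sides at ωB97X-D/def2-SVP//B3LYP-D3(BJ)/def2-SVP in the gas phase.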